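The question is which bonds change in `O=[c:6]1[o:4][c:8](-c2cccc(C3OCCO3)c2)[n:3][s:7]1>>O=[C:6]=[O:4].c1cc(C2OCCO2)cc([C:8]#[N+:3][S-:7])c1`, and how high the barrier of this step is in the calculation. The step drawn here, read from left to right, is a loss of carbon dioxide from a 1,3,4-oxathiazol-2-one to a nitrile sulfide.

Two bonds have to break, C8-O4 and S7-C6. Nothing new has to be made between separate atoms: C8-N3 and C6-O4 gain bond order. The reactant is a five-membered heterocycle that carries one aryl substituent. Its ring runs from C6 through O4, C8, N3 and S7 back to C6. C6 is the carbonyl carbon: it bears an exocyclic oxygen through a double bond, and its ring neighbours are O4 and S7. C8 is joined to O4 by a single bond, to N3 by a double bond, and to the aryl group. The neighbours of N3 are C8 and S7, and those of S7 are N3 and C6.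

The aryl group is a benzene ring with a second substituent meta to the ring carbon that bears C8. That substituent is a dioxolane ring attached through its acetal carbon, which bears one hydrogen and two ring oxygens; a two-carbon bridge links these oxygens. The benzene ring and the dioxolane ring stand unchanged on both sides of the arrow.

The products are carbon dioxide and the nitrile sulfide `[S-:7][N+:3]#[C:8]c1cccc(C2OCCO2)c1`. In carbon dioxide, C6 now bears two double bonds, one of them to O4. In the nitrile sulfide, C8 bears the aryl group and a triple bond to N3, N3 carries a formal positive charge, and S7 is a terminal atom with a formal negative charge.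

Counted from the reactant at its lowest located minimum: electronic energies, gas phase, geometries from B3LYP-D3(BJ)/def2-SVP throughout. This step's barrier is 33.5 kcal/mol at B3LYP-D3(BJ)/def2-SVP and 32.9 kcal/mol at B3LYP-D3(BJ)/def2-TZVP: it moves by -0.6 kcal/mol. For that change the class's median is -0.6 kcal/mol over 170 steps computed alike; eight of ten lie between -1.0 kcal/mol and -0.3 kcal/mol; this step lies inside that span. A next step of this class computed alike: its barrier at B3LYP-D3(BJ)/def2-SVP plus the class's median, give or take 0.4 kcal/mol, is what to expect at B3LYP-D3(BJ)/def2-TZVP: it held in eight of ten or more of these steps. For this step too the sum came within the allowance: 32.9 kcal/mol, 0.0 kcal/mol from its barrier at B3LYP-D3(BJ)/def2-TZVP; without the median added the miss is 0.6 kcal/mol; this step is one of the 170 steps counted. B3LYP-D3(BJ)/def2-TZVP puts this step's barrier too low: on the same geometries ωB97M-V/def2-TZVP gives 41.2 kcal/mol.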